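`CC[C:3]#[N+:8][CH-:9][C:4](C)=[CH2:2]`

Study notes, drawing first: an ethyl group sits on C3, a methyl group on C4, C2 is a bare methylene end and C9 carries one hydrogen; the reaction as drawn is `CC[C:3]#[N+:8][CH-:9][C:4](C)=[CH2:2]>>CC[C:3]1=[N:8][CH:9]=[C:4](C)[CH2:2]1`.

As drawn, from left to right, this step is a 1,5-electrocyclisation of a C-vinyl nitrile ylide.

The reactant is one open-chain molecule with two formal charges, plus on N8 and minus on C9, with the triple bond C3-N8 at one end of the charged stretch and the double bond C4-C2 at the other. The product is also one molecule, neutral, a five-membered ring with one nitrogen in it. The ring runs through C3, N8, C9, C4 and C2. C3-C2 forms and closes that ring; it is the one new bond, and no bond breaks as drawn. C4-C2 drops to a single bond, and C9-C4 rises to a double bond. C3-N8 is drawn double on the product side.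

Both reaction energies are taken between the reactant and the product, each at its lowest located minimum, the reactant side's energy being taken off the product side's; a single level serves throughout, B3LYP-D3(BJ)/def2-SVP in the gas phase, for geometries and harmonic frequencies too; throughout this class one molecule becomes another; each species counts as an ideal gas at 1 atm, 298.15 K. A correction of +3.4 kcal/mol leads from this step's reaction energy of -41.4 kcal/mol in electronic energy to -38.0 kcal/mol in free energy. Zero-point energy and thermal enthalpy give +1.0 kcal/mol of the correction, the entropy term +2.4 kcal/mol. Leaving the class aside and counting all 14,077 computed steps in which one molecule becomes another, none larger than 26 non-hydrogen atoms, around a median of 0.0 kcal/mol, four in five of the corrections lie from -1.7 kcal/mol to +2.8 kcal/mol; a step of an unknown class can go by its electronic reaction energy alone, give or take 2.8 kcal/mol. Set apart as this class, 99 counted steps show a median correction of +3.4 kcal/mol, with +2.6 kcal/mol to +4.0 kcal/mol for four in five; this step's own correction lies inside that range. For a further step of the class: add 3.4 kcal/mol to its electronic reaction energy to obtain the one in free energy; margin 0.8 kcal/mol, that range's farthest reach from its median; neither margin says how accurate a reaction energy is at this level: each measures the spread of the correction. On this step the coarser rule adds nothing: -41.4 kcal/mol against -38.0 kcal/mol computed, 3.4 kcal/mol apart, outside the coarser rule's margin of 2.8 kcal/mol. With the class's median, -41.4 kcal/mol plus 3.4 kcal/mol, the estimate for this step, -38.0 kcal/mol, meets the computed value to the tenth; of the two the class's rule lands nearer. On the same geometries the more reliable ωB97M-V/def2-TZVP gives this step an electronic reaction energy of -49.9 kcal/mol.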